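`C[CH:2]=[N+:1]=[N-:4].C1CC[C:9](=[S:6])C1`

One change between the two reactions: the group on C2 of the varied reactant is methyl in `CC=[N+]=[N-]` and methoxycarbonyl in `COC(=O)C=[N+]=[N-]`. The other reactant, `S=C1CCCC1`, is the same in both. Drawn out for the methyl member, the reaction is `C[CH:2]=[N+:1]=[N-:4].C1CC[C:9](=[S:6])C1>>C[C@H:2]1[N:1]=[N:4][C:9]2(CCCC2)[S:6]1`. Two bonds form, C2-S6 and N4-C9, and a five-membered ring closes through C2, N1, N4, C9 and S6. The varied group therefore sits directly on an atom that picks up a new bond. N1 lies between C2 and N4, and C9 is one atom further along that chain.

Open questions for these notes: what does the swap do to the barrier? How far has each new bond come at each transition state? What charge sits on the reacting atoms?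

Energy convention: energies are given in electronic energy at ωB97M-V/def2-TZVP//B3LYP-D3(BJ)/def2-SVP in the gas phase, unless something else is named, and a barrier is counted from the separated molecules. On the barrier itself, in the calculation, going from the methoxycarbonyl member to the methyl member lowers the barrier in electronic energy above the separated molecules at ωB97M-V/def2-TZVP//B3LYP-D3(BJ)/def2-SVP in the gas phase by 8.0 kcal/mol, from 11.6 kcal/mol to 3.6 kcal/mol.

Now the two transition states, each with the reacting atoms in a ring of five atoms. The bond orders are of Wiberg's kind, in the IAO basis and the charges are IAO charges, at B3LYP-D3(BJ)/def2-SVP. Start at the bond on the atom carrying the group. Here C2-S6 has covered 32% of the way to its product bond order at the transition state of the methyl member, and C2-S6 has covered 37% of the way to its product bond order at the transition state of the methoxycarbonyl member. Then the other new bond: the share of its change in bond order that N4-C9 has made at the transition state of the methyl member, 29%, is smaller than that at the transition state of the methoxycarbonyl member, 36%. Inside each member, how do the two bonds compare? At the transition state of the methyl member, C2-S6 and N4-C9 are about equally far along, and C2-S6 and N4-C9 are about equally far along at the transition state of the methoxycarbonyl member. As for the place on the path, the transition state is early in both members.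

The closed ring comes next, at the other end of the path: the reaction energy in electronic energy between the separate, relaxed molecules of the two sides at ωB97M-V/def2-TZVP//B3LYP-D3(BJ)/def2-SVP in the gas phase for the methyl member, -37.4 kcal/mol, is lower than that for the methoxycarbonyl member, -26.8 kcal/mol.

Back to the transition states for the charges, atom by atom. At the carbon bearing the group, the charge on C2 at the transition state of the methoxycarbonyl member, -0.16 e, is more negative than that at the transition state of the methyl member, -0.10 e. Across the ring at the nitrogen, the charge on N4 at the transition state of the methoxycarbonyl member, -0.07 e, is more positive than that at the transition state of the methyl member, -0.11 e. At the thione carbon, the charge on C9 at the transition state of the methoxycarbonyl member, -0.07 e, and that at the transition state of the methyl member, -0.08 e, are about the same. That leaves the sulfur, where the charge on S6 at the transition state of the methoxycarbonyl member, -0.08 e, is more positive than that at the transition state of the methyl member, -0.13 e.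

Does the charge on S6 go along with the barrier here?

In this pair the lower barrier in electronic energy above the separated molecules at ωB97M-V/def2-TZVP//B3LYP-D3(BJ)/def2-SVP in the gas phase goes with the more negative charge on S6 at the transition state.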